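Two bonds to make in `CC[N+:2](=[CH2:3])[O-:6].C1CC[C:1](=[S:9])CC1>>CC[N:2]1[CH2:3][S:9][C:1]2(CCCCC2)[O:6]1`: C3-S9 and O6-C1. I read the drawing carefully. No bond breaks outright. C3-N2 drops to a single bond. S9-C1 drops to a single bond. C3 is the methylene end of the starting molecule, and O6 is its oxygen, with the negative formal charge. N2 carries the positive one. S9 is the sulfur, and C1 is the carbon of the six-membered ring that bears it. Once both bonds stand, N2, C3, S9, C1 and O6 make a new five-membered ring, and C1 belongs to both rings.

Now the one change. The ethyl group on N2 gives way to a cyclopropyl group: `C=[N+]([O-])C1CC1` stands in place of `C=[N+]([O-])CC`. The partner `S=C1CCCCC1` stays as it is. The whole second reaction is `C1CC1[N+:2](=[CH2:3])[O-:6].C1CC[C:1](=[S:9])CC1>>C1CC[C:1]2(CC1)[O:6][N:2](C1CC1)[CH2:3][S:9]2`. N2 gains no new bond. N2 is bonded to C3 and to O6, and each of those two atoms gains one. I place the group there: next to the atoms that react, on the atom between them.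

That gives me my questions. What does the swap do to the barrier? Does C3-S9 respond at the transition state? Does O6-C1? Where does each reaction end?

I fix the footing for energies: unless something else is named, an energy here is an electronic energy at ωB97M-V/def2-TZVP on geometries from B3LYP-D3(BJ)/def2-SVP in the gas phase and a barrier is counted from the separated molecules. Now the swap itself. In the calculation, from the ethyl member to the cyclopropyl member the barrier in electronic energy above the separated molecules at ωB97M-V/def2-TZVP//B3LYP-D3(BJ)/def2-SVP in the gas phase goes up by 2.5 kcal/mol, from -2.8 kcal/mol to -0.3 kcal/mol.

On to the two saddle points. In each member the reacting atoms form a ring of five atoms there. I need one definition for what comes next: bond orders are Wiberg bond orders in the IAO basis, at B3LYP-D3(BJ)/def2-SVP. Where on the path do these structures stand? For this pair, the transition state is early in both members.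

Now C3-S9, the bond from the methylene end to sulfur. I take it from both optimised structures. C3-S9 at the transition state of the ethyl member, 2.61 Å, is longer than that bond at the transition state of the cyclopropyl member, 2.54 Å.

Then O6-C1, the bond from oxygen to the ring carbon. I put the length question to it too, and I ask how far each new bond has come. The two members are about the same in the O6-C1 distance, the share of its change in bond order that C3-S9 has made and the share of its change in bond order that O6-C1 has made, all at the transition state.

That leaves the end of the step. Where do the products land? The reaction energy in electronic energy between the separate, relaxed molecules of the two sides at ωB97M-V/def2-TZVP//B3LYP-D3(BJ)/def2-SVP in the gas phase for the ethyl member, -32.5 kcal/mol, is higher than that for the cyclopropyl member, -33.9 kcal/mol.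

I take one more look at the barriers, now with the energies from the geometry step itself. The barrier in electronic energy above the separated molecules at B3LYP-D3(BJ)/def2-SVP in the gas phase for the cyclopropyl member, -5.4 kcal/mol, is higher than that for the ethyl member, -7.0 kcal/mol.

I have both ends of my questions in hand. And the C3-S9 distance at the transition state, beside the barrier?

In this pair the lower barrier in electronic energy above the separated molecules at ωB97M-V/def2-TZVP//B3LYP-D3(BJ)/def2-SVP in the gas phase goes with the longer C3-S9 distance at the transition state.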